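In `C[Si](C)(C)[C@@H:3]1[C:5](=O)[CH:4]=[C:2]1C1OCCO1>>C[Si](C)(C)/[CH:3]=[C:2](\C1OCCO1)[CH:4]=[C:5]=O`, a trimethylsilyl group and one hydrogen sit on C3, the saturated carbon of the ring and the stereocentre of the reactant. C2, the neighbour of C3, carries a cyclic acetal group, attached through the acetal carbon that stands between two oxygen atoms. That acetal is a five-membered ring of two oxygen and three carbon atoms. C4 bears one hydrogen and is joined to C2 by the ring double bond. C5 is the carbonyl carbon, bonded to both C3 and C4. The reactant is a four-membered ring of carbon atoms that holds one ketone and one double bond. In the single step drawn, C5-C3 breaks and the ring opens. C2-C3 rises to a double bond, C4-C2 drops to a single bond, and C5-C4 rises to a double bond. The product is an open chain with no four-membered ring: C5 now stands between two double bonds, one to C4 and one to its oxygen, and C3 now bears the silyl group at the end of a carbon-carbon double bond.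

The numbers of 31 reactions of our own computing, each, as drawn, an electrocyclic ring opening of a cyclobutenone to a vinylketene, stand together on a card (a summary in numbers, counted over reactions of one class) of this reaction's class; all of them start from a cyclobutenone with one group or two groups at position 4 and a substituted alkyl group at position 3 or 4; for each the path counted is the one that forms the new stereogenic double bond in the (Z) form. A barrier counts from the minimum at the reactant end of the path; all energies are electronic, at ωB97M-V/def2-TZVP//B3LYP-D3(BJ)/def2-SVP in the gas phase. On the card the middle eight tenths of the barriers run from 24.9 kcal/mol to 32.5 kcal/mol, around a median of 30.5 kcal/mol. As an estimate for a member left out, the median of the others has a mean absolute error of 3.1 kcal/mol; for 45% of the members it lies within two kcal/mol. Left out in its turn, this reaction is given 30.7 kcal/mol. Computed, this reaction's barrier comes to 27.8 kcal/mol. Held against the range that eight in ten of the card's barriers fill, this barrier lies inside it. The estimate missed by 2.9 kcal/mol, too high; that is about as large as the card's mean error of 3.1 kcal/mol. At the saddle point, eight of ten of the card's reactions show C5-C3 at 2.09 Å to 2.18 Å; estimate 2.12 Å, calculation 2.09 Å.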